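`Fc1ccccc1[C:6]#[N+:9][S-:8].C/[CH:7]=[CH:1]\C=O`

Two new bonds, C6-C1 and S8-C7, have to be made in `Fc1ccccc1[C:6]#[N+:9][S-:8].C/[CH:7]=[CH:1]\C=O>>C[C@@H:7]1[S:8][N:9]=[C:6](c2ccccc2F)[C@@H:1]1C=O`, and no bond has to be broken outright. C6-N9 is a triple bond on the left as drawn and a double bond in the product. C1-C7 drops to a single bond. Nothing leaves: every atom on the left stands in the product.

What are the two reactants? The nitrile sulfide `Fc1ccccc1[C:6]#[N+:9][S-:8]` carries an ortho-fluorophenyl ring on C6. C6 is triply bound to N9, which has a formal positive charge, and N9 is bound to the terminal S8, which has a formal negative charge. The chain of C6, N9 and S8 thus offers two ends, C6 and S8, for new bonds. The aldehyde `C/[CH:7]=[CH:1]\C=O` has a double bond between C1 and C7, drawn cis: C7 bears a methyl group and C1 bears the formyl group.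

Which end meets which? C6, the carbon with the aryl ring, bonds to C1, the carbon with the formyl group. S8 bonds to C7, the carbon with the methyl group.

What ring results? The atoms C1, C6, N9, S8 and C7 close a five-membered ring in `C[C@@H:7]1[S:8][N:9]=[C:6](c2ccccc2F)[C@@H:1]1C=O`. Going round it, S8 is bound to N9, N9 is double-bonded to C6, C6 is bound to C1, C1 is bound to C7, and C7 closes the ring at S8. The aryl ring stays on C6, the formyl group on C1 and the methyl group on C7, and C1 and C7 are stereocentres as drawn.

How many steps does this take? C6-C1 and S8-C7 form in the same step, through one saddle point, in which the formyl group is turned s-trans to the C1-C7 double bond.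

How high is the barrier of this step? No structure was relaxed in a solvent: each number there rests on single points at the gas-phase geometries and is set against the gas phase; energies are electronic, at B3LYP-D3(BJ)/def2-SVP, the barrier counted from the complex of the two partners; 0.5 kcal/mol or less counts as about the same. For this cycloaddition the calculation gives a barrier of 12.9 kcal/mol in the gas phase.

In acetonitrile the conductor-like model raises the barrier by 0.4 kcal/mol and SMD raises it by 0.4 kcal/mol: both count as about the same as in the gas phase. In toluene the conductor-like model raises the barrier by 0.2 kcal/mol and SMD raises it by 0.5 kcal/mol: both count as about the same as in the gas phase. In the conductor-like model the barrier comes out about the same in acetonitrile and in toluene: 0.2 kcal/mol apart.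

Charges are IAO charges. The labelled atoms are C6, N9 and S8 of the nitrile sulfide and C1 and C7 of the aldehyde: C6-C1 and S8-C7 form at them, C6-N9 goes from a triple to a double bond, and C1-C7 drops to a single bond. At the transition state the labelled atoms bear 0.18 e more charge, signs aside, than at the reactant end of the path. Take 100 steps computed alike whose labelled atoms bear over 0.10 e more charge, signs aside, at the transition state: acetonitrile in the conductor-like model lowers the barrier in 64 of them, leaves it about the same in 21 and raises it in 15; this step is among the 21 with about the same barrier; in SMD acetonitrile leaves this step's barrier about the same.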